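Two bonds have to be made in `[N-:2]=[N+:1]=[O:3].CN(C)C(=O)[CH:4]=[CH2:7]>>CN(C)C(=O)[C@H:4]1[O:3][N:1]=[N:2][CH2:7]1`: O3-C4 and N2-C7. Nothing is drawn as breaking outright, but C4-C7 drops to a single bond and O3-N1 drops to a single bond.

As drawn, from left to right, this step is a 1,3-dipolar cycloaddition of nitrous oxide to an alkene.

Take the partners one at a time. One partner, `[N-:2]=[N+:1]=[O:3]`, is a chain of three atoms, N2, N1 and O3, with N1 in the middle carrying the formal plus charge and N2 the formal minus. The other, `CN(C)C(=O)[CH:4]=[CH2:7]`, holds the double bond C4-C7: C7 is a methylene end and the dimethylamide group sits on C4. Both ends of the chain have to find a carbon: O3 goes to C4, the carbon with the dimethylamide group, and N2 goes to C7. So the product, `CN(C)C(=O)[C@H:4]1[O:3][N:1]=[N:2][CH2:7]1`, is a ring of five atoms, O3, N1, N2, C7 and C4, with the dimethylamide group still attached to C4 and one double bond in the ring, between N1 and N2.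

What I want from the calculation is a walk along the path from the two partners to that ring, with O3-C4 and N2-C7 in view. Two definitions are needed for the walk. Unless something else is named, an energy here is an electronic energy at B3LYP-D3(BJ)/def2-SVP in the gas phase and a barrier is counted from the complex of the two partners. By bond order is meant the Wiberg bond order in the IAO basis, by charge the IAO charge.

Take O3-C4 and N2-C7: once 1% of the stretch of the path in which the bonds change lies behind, the electronic energy at B3LYP-D3(BJ)/def2-SVP in the gas phase has come to 12.0 kcal/mol above the complex of the two partners; O3-C4 measures 2.52 Å (bond order 0.04), N2-C7 measures 2.44 Å (0.06).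

Where does the transition state lie? The transition state lies at 46% of the stretch of the path in which the bonds change.

How high is that point? The climb comes out as a barrier of 26.6 kcal/mol above the complex of the two partners, in electronic energy at B3LYP-D3(BJ)/def2-SVP in the gas phase. Beside it stands a barrier of 31.2 kcal/mol above the complex of the two partners, in electronic energy at ωB97M-V/def2-TZVP//B3LYP-D3(BJ)/def2-SVP in the gas phase.

How much of the change in bond order is done at the transition state? At the transition state the two forming bonds stand, on average, at 41% of their change in bond order; under 40% counts as early and over 60% as late, so it is central; the per cent of the stretch measures something else, the place on the way.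

At the transition state the reacting atoms form a ring of five atoms, and the shape is s-cis: the carbonyl group on C4 has its oxygen on the same side of its bond to C4 as the double bond C4-C7. The path runs in one stage.

Look again at O3-C4 and N2-C7: once 74% of the stretch of the path in which the bonds change lies behind, the electronic energy at B3LYP-D3(BJ)/def2-SVP in the gas phase has come to 17.2 kcal/mol above the complex of the two partners; O3-C4 measures 1.88 Å (bond order 0.61), N2-C7 measures 1.63 Å (0.83).

The point at 74% of that stretch is not the path's end: its energy stands 20.4 kcal/mol above the minimum at the product end of the path. The calculation gives a reaction energy that comes to -3.2 kcal/mol between the minima at the two ends of the path, in electronic energy at B3LYP-D3(BJ)/def2-SVP in the gas phase.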